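The question is what happens in the step `C[C:6](/[CH:7]=[N:9]/c1ccc(C(F)(F)F)cc1)=[N+:4]=[N-:1]>>C[c:6]1[cH:7][n:9](-c2ccc(C(F)(F)F)cc2)[n:1][n:4]1` and how high its barrier is.

C6 is a diazo carbon: it carries the methyl group, is double-bonded to N4 and is joined by a single bond to C7. N4 bears the formal positive charge, and N1, at the end of the diazo group, bears the formal negative charge. C7 is the carbon of an imine; it carries one hydrogen and is double-bonded to N9. N9 carries a phenyl ring with a trifluoromethyl group at the position opposite N9. The reactant is thus an open chain of five atoms, N1, N4, C6, C7 and N9, with a nitrogen at each end.

The two ends of the chain are N1 and N9, so the one new bond is N9-N1. It closes a five-membered ring of two carbons and three nitrogens, with the methyl group on C6, the hydrogen on C7 and the aryl group on N9. N1 and N4 carry no substituent, so in the product each is bonded to ring atoms alone, while N9 has three bonds there: to C7, to N1 and to the phenyl ring. As drawn in the product, C7-C6 rises to a double bond, and N9-C7 and C6-N4 drop to single bonds. The diazo group is gone, and with it the two formal charges: the product as drawn carries none. No bond breaks as drawn and no atom leaves, so the step is the ring closure of one molecule to an isomer.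

Each number in a solvent rests on single points at the gas-phase geometries, in electronic energy at B3LYP-D3(BJ)/def2-SVP, and is set against the gas phase; the barrier is counted from the minimum at the reactant end of the path; up to 0.5 kcal/mol counts as about the same. For this ring closure the calculation finds a barrier of 6.9 kcal/mol in the gas phase. Acetonitrile raises the barrier by 0.7 kcal/mol in the conductor-like model and raises it by 0.1 kcal/mol in SMD: the second counts as about the same as in the gas phase. Toluene raises the barrier by 0.4 kcal/mol in the conductor-like model and lowers it by 0.3 kcal/mol in SMD: both count as about the same as in the gas phase. In the conductor-like model the barrier comes out about the same in acetonitrile and in toluene: 0.3 kcal/mol apart. Charges are IAO charges. The labelled atoms are the diazo carbon C6, the imine carbon C7, the imine nitrogen N9 and the diazo nitrogens N4 and N1; at them N9-N1 forms, C7-C6 gains double-bond character, N9-C7 drops to a single bond, and N4-N1 changes as well. Signs aside, the labelled atoms bear 0.25 e less charge at the transition state than at the reactant end of the path. In every 100 steps computed alike whose labelled atoms bear over 0.10 e less charge, signs aside, at the transition state, acetonitrile in the conductor-like model lowers the barrier in 31, raises it in 34 and leaves it about the same in 35: this step belongs to the 34 with the higher barrier; in SMD acetonitrile leaves this step's barrier about the same.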